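Notes to self on this one. Five atoms make the ring in which the bonds change at the saddle point of `[CH:5]#[N+:3][NH-:8].C/[CH:4]=[CH:2]/C#N>>C[C@@H:4]1[NH:8][N:3]=[CH:5][C@H:2]1C#N`: C5, N3, N8, C4 and C2. Three of them come from the left-hand molecule `[CH:5]#[N+:3][NH-:8]`, an open chain that runs C5, N3, N8. C5 carries one hydrogen and is triply bonded to N3; N3 carries the formal positive charge; N8 carries the formal negative charge and one hydrogen. The other two ring atoms come from `C/[CH:4]=[CH:2]/C#N`, where a double bond joins C4 and C2, with the methyl group and the cyano group trans across it as drawn. The product is `C[C@@H]1NN=C[C@H]1C#N`, a neutral molecule with a five-membered ring. The step drawn here, read from left to right, is a 1,3-dipolar cycloaddition of a nitrile imine to an alkene.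

Now the account of the bonds, atom by atom. Two bonds form, and each joins one end of the chain to one alkene carbon: C5-C2 on one side, N8-C4 on the other. C2-C4 drops to a single bond. C5-N3 is drawn as a triple bond on the left and as a double bond on the right. N3-N8 is drawn as a single bond on both sides. Both formal charges are gone from the drawn product.

What do the reacting atoms bear? C2 has the cyano group and one hydrogen, and it is the atom that meets C5. C4 has the methyl group and one hydrogen, and it is the atom that meets N8. C5 keeps its one hydrogen, N8 keeps its one hydrogen, and N3 bears no group at all. Going round the drawn product ring: C4, N8, N3, C5, C2, and back to C4. The methyl group and the cyano group therefore end up on neighbouring ring carbons, and C4 and C2 are both drawn as stereocentres, each with its configuration specified in the product. The one double bond left in the ring is the one between N3 and C5, and the cyano group keeps its own triple bond outside the ring.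

Counted from the complex of the two partners, the energies are electronic, at B3LYP-D3(BJ)/def2-SVP in the gas phase; how far a bond has come is measured by the share made of its change in Wiberg bond order from end to end of the path. 11.8 kcal/mol up to the saddle point, -49.5 kcal/mol from end to end of the path. The saddle point in numbers: C5-C2 2.35 Å (bond order 0.24) and N8-C4 2.26 Å (bond order 0.28). At the saddle point the two forming bonds have come 27% of their way on the mean; its class, 273 steps computed alike, has a median of 23%, with eight of ten from 19% to 26%: this step lies at the upper edge of that span, within a point of its end. Up to a reaction energy of -56.0 kcal/mol, their median, these steps make up the more downhill half, with saddle points at a median of 22%; the other half at 25%: in this class the bonds have come less far at the saddle points of the more downhill steps; this step is of the less downhill half. Its class beside two others computed alike, in the order of their median reaction energies; each gives that median and the median of how far the bonds have come at the saddle points: this step's own class, 273 steps: -56.0 kcal/mol, 23%; 97 steps of the kind a transfer of two hydrogens from an amine borane to a carbonyl group: -15.3 kcal/mol, 38%; 74 steps of the kind a loss of dinitrogen from a 2,5-disubstituted tetrazole to a nitrile imine: +20.4 kcal/mol, 68%. In this step's class the bonds have come within 4 points of the class's median in eight of ten or more of the steps: so much to allow for on a next step of the class; less far the more downhill that next step is.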